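In `CC(C)/[CH:9]=[CH:7]/C.C[C:4](=[O:5])[O:6][OH:10]>>CC(C)[C@H:9]1[C@H:7](C)[O:10]1.C[C:4]([OH:5])=[O:6]`, C9 of the alkene carries an isopropyl group and one hydrogen, and C7 carries a methyl group and one hydrogen. A double bond joins these two carbons, and no atom in either starting molecule bears a formal charge.

The step drawn here, read from left to right, is an epoxidation of an alkene by a peracid (the Prilezhaev reaction).

What does the peracid bring to the alkene? Its chain runs from a methyl group on C4 through O6 to O10, and O10 ends the chain with H10 attached. C4 also holds O5 by a double bond and O6 by a single bond. Neither starting molecule contains a ring.

Which atom of the peracid ends up on the alkene carbons? The labels give the answer: O10 stands on both C7 and C9 in the product. The bonds that O10 has on the left, O10-O6 and O10-H10, both break. C7-O10 and C9-O10 form, and C7-C9 drops to a single bond.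

What is new in the first product? It holds a three-membered ring of C7, C9 and O10, an epoxide, with the isopropyl group still on C9 and the methyl group still on C7.

Where does H10 end up, and what remains of the peracid? H10-O5 forms, so the oxygen that receives H10 is the one drawn with a double bond to C4 on the left. C4-O5 drops to a single bond, and O6-C4 rises to a double bond. The second product is acetic acid, with O5 as its hydroxyl oxygen and O6 as its carbonyl oxygen. The methyl group on C4 carries no label, and none of its bonds change.

Both barriers count from the separated molecules, at B3LYP-D3(BJ)/def2-SVP, with geometries and harmonic frequencies of that level, as ideal gases at 298.15 K and 1 atm each; in this class two molecules meet at the saddle point.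

From electronic to Gibbs free energy a barrier adds three changes: zero-point energy, thermal enthalpy, and entropy times minus the temperature.

9.2 kcal/mol in electronic energy, 20.1 kcal/mol in free energy: a correction of +10.9 kcal/mol.

The entropy term alone comes to +11.0 kcal/mol: at the saddle point two molecules move as one unit, and free motion has turned into vibration.

177 reactions of the class are counted: their median correction is +10.8 kcal/mol, and four of five run from +10.2 kcal/mol to +11.8 kcal/mol; here it lies inside that range.

Adding 10.8 kcal/mol to the electronic barrier of each of these reactions gave the one in free energy to within 1.0 kcal/mol in at least four cases in five: the margin to keep.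

Here: 9.2 kcal/mol plus 10.8 kcal/mol makes 20.0 kcal/mol, against 20.1 kcal/mol computed: 0.1 kcal/mol apart, inside the margin.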